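The drawn structures come before any number: `c1cc(cc(c1/[CH:6]=[CH:2]/C(NCc1ccccc1)=O)O)O.[CH:5]1=[CH:8]C[CH:9]=[CH:4]1.FC(F)(c1cc(cc(C(F)(F)F)c1)NC(=S)NC1CCCCC1)F>>Oc1c([C@H:6]2[C@H:2](C(=O)NCc3ccccc3)[C@@H:9]3[CH:4]=[CH:5][C@H:8]2C3)ccc(O)c1.N(C(=S)NC1CCCCC1)c1cc(C(F)(F)F)cc(c1)C(F)(F)F`. This is a Diels-Alder reaction of an unsaturated carbonyl compound with a thiourea beside it. In the substrate the alkene carbons are C2 and C6: C2 carries the amide carbonyl group and C6 carries the dihydroxyphenyl ring. In the cyclopentadiene the diene runs C8, C5, C4, C9, and a methylene carbon joins C8 to C9. Across the arrow, C6-C8 and C2-C9 form. C2-C6, C8-C5 and C4-C9 each drop to a single bond, and C5-C4 turns into a double bond. The aryl cyclohexyl thiourea is drawn alike on both sides.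

The forecaster was given the structures, the bonds that change, the method and what was asked, and no number. It reasoned that the thiourea acts only as a donor to the amide carbonyl oxygen and should lower the barrier a little. The forecaster judged the amide a weak acceptor. It thought the dihydroxyphenyl ring would reduce the electrophilicity of the dienophile further. A substituent on each alkene carbon was expected to cost conjugation. The forecaster concluded that the step should be rather slow, with a barrier above those of simple acrylic dienophiles with this diene. For the lengths, the forecaster reasoned that C6 would be the electrophilic end because it stands beta to the carbonyl. It argued that attack there would push charge toward C2 and into the amide. It expected C6-C8 to be the shorter of the two forming bonds at the transition state. The forecaster thought the donor ring would strengthen this polarization. It also thought the conjugation of that ring would resist pyramidalization at C6 and limit the difference between the two lengths.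

A neural network potential named OrbMol v2 provided energies and coordinates. The potential was fitted to ωB97M-V/def2-TZVPD. Energies and geometries both include a correction from a small network trained on related steps at the potential's target DFT level. Gas-phase electronic energy is meant, measured from the reactant-side minimum; in that minimum the molecules form one complex.

For the substrate and the cyclopentadiene the calculation arrives at a barrier of 17.4 kcal/mol. The blind forecast of 21.0 kcal/mol for the barrier ended up 3.6 kcal/mol too high. The step as drawn carries an energy change of -24.6 kcal/mol between the path's two minima, where the products stay together as one complex. The start is one located arrangement of the partners, in one conformer, which need not be the lowest.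

Now the bonds themselves. The bond orders are Wiberg values, from GFN2-xTB. The saddle point shows C6-C8 with a bond order of 0.37 at the transition state and C2-C9 with a bond order of 0.27. The alkene of the substrate appears there as C2-C6 with a bond order of 1.40. The diene carbons show C8-C5 with a bond order of 1.43, C5-C4 with a bond order of 1.40 and C4-C9 with a bond order of 1.49. In the product the two new bonds stand at a C6-C8 distance of 1.57 Å at the end of the path and a C2-C9 distance of 1.57 Å in the path's last minimum.

The optimised saddle point shows C6-C8 at 2.10 Å at the saddle. The forecast of 2.13 Å for C6-C8 lay 0.03 Å too long. The other forming bond appears in that structure as a C2-C9 distance of 2.29 Å at the transition state. The guess of 2.38 Å for C2-C9 lay 0.09 Å too long. The drawing leaves out a hydrogen bond from a hydrogen on nitrogen of the aryl cyclohexyl thiourea to a carbonyl oxygen, present at all three points. Not drawn is a hydrogen bond at all three points, from a hydroxyl hydrogen to a sulfur of the aryl cyclohexyl thiourea. The carbonyl group on the alkene lies under the diene (endo), and the other approach is not told here.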